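Question: which bonds change in this step, what barrier do two kinds of calculation give for it, and what allowance does that leave for a next step of its class? In `COC(=O)CC[C:9](CCC(=O)OC)=[O+:3][O-:1]>>COC(=O)CC[C:9]1(CCC(=O)OC)[O:3][O:1]1`, the reacting carbon C9 carries two identical chains, each made of two methylene groups with a methyl ester at its end, and it bears no hydrogen. As drawn, from left to right, this step is a closure of a carbonyl oxide to a dioxirane. On the left, C9 is joined to O3 by a double bond, and O3 is joined to O1 by a single bond. O3 carries the formal positive charge, and O1, the terminal oxygen, carries the formal negative charge, which leaves the molecule neutral overall. Each ester carbon stands two methylene groups away from C9. The one bond that forms is C9-O1, between the carbon and the negatively charged terminal oxygen. C9-O3 drops to a single bond. The new ring in the product has three members, one carbon and two oxygens, and it carries no formal charge. C9 now bears O1, O3 and the two chains, all through single bonds. Gas phase, electronic energies, barriers from the reactant at its lowest located minimum; the geometries come from B3LYP-D3(BJ)/def2-SVP. 22.6 kcal/mol at B3LYP/def2-SVP, 22.7 kcal/mol at B3LYP-D3(BJ)/def2-SVP: this step's barrier moves by +0.1 kcal/mol between the two. The median move among 32 steps of its class computed alike is 0.0 kcal/mol; the middle eight tenths reach from -0.9 kcal/mol to +0.3 kcal/mol: this step lies inside that span. At 0.0 kcal/mol the class's median move adds little, so the allowance matters most; take the barrier at B3LYP/def2-SVP of a next step computed alike and add the median of its class; the barrier at B3LYP-D3(BJ)/def2-SVP should lie within 0.9 kcal/mol of that: for eight of ten or more of the counted steps the allowance was enough. This step's own barriers, 22.6 kcal/mol at B3LYP/def2-SVP and 22.7 kcal/mol at B3LYP-D3(BJ)/def2-SVP, differ by 0.1 kcal/mol; counting the median in, the sum is 22.6 kcal/mol, the distance 0.1 kcal/mol: within the allowance. This step is itself among the 32 steps counted.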